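`C[c:7]1o[c:9](O)[cH:2][c:1]1O`

Which of the four bonds C9-C7, C9-C2, C1-C2 and C7-C1 have to be made, and which broken, in this step? Take the reaction as drawn: `C[c:7]1o[c:9](O)[cH:2][c:1]1O>>C[C:7]12O[C:9]1(O)[CH:2]=[C:1]2O`. Its class: steps of two public data sets, computed anew, in which bonds between the same elements form, break and change their order in the same pattern.

Start with the molecule on the left. What is it? It is a furan: a five-membered ring of four carbons and one oxygen, with the ring oxygen joined to C7 and to C9. Walk round the carbons from C7 and you pass C1, C2 and C9. What does each one carry? C7 bears a methyl group, C1 a hydroxyl group, C2 its one hydrogen, and C9 a second hydroxyl group. Neither side of the reaction carries a formal charge. Nothing enters or leaves, and no hydrogen moves, so the two structures are isomers.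

Now you can answer the opening question. One bond is made: C9-C7 forms, between the two carbons that flank the ring oxygen. None of the four is broken outright. Draw the furan with its double bonds at C7-C1 and C9-C2. Then C7-C1 drops to a single bond, C9-C2 drops to a single bond, and C1-C2 rises to a double bond.

What is new on the right? You now have a three-membered ring of C7, C9 and the oxygen, and it shares the new bond with a four-membered carbon ring of C7, C1, C2 and C9. The methyl group stays on C7 and the hydroxyl group on C9, and the hydroxyl group on C1 now stands on a carbon of the double bond.

The geometries come from B3LYP-D3(BJ)/def2-SVP; the barriers, electronic energies in the gas phase, count from the minimum at the reactant end of the path. This step's barrier is 78.2 kcal/mol at M06-2X/def2-TZVP and 77.3 kcal/mol at ωB97M-V/def2-TZVP: it moves by -0.9 kcal/mol. In its class, 59 steps computed alike, the same change comes to -1.2 kcal/mol in the median and to between -2.1 kcal/mol and -0.6 kcal/mol in eight of ten: this step lies inside that span. For a next step of this class computed alike: add the class's median to the barrier at M06-2X/def2-TZVP and allow for 0.9 kcal/mol: in eight of ten or more of these steps the sum lay that near the barrier at ωB97M-V/def2-TZVP. On this step itself 78.2 kcal/mol with the median added gives 77.0 kcal/mol, 0.3 kcal/mol from the 77.3 kcal/mol at ωB97M-V/def2-TZVP: within that allowance; with nothing added the two barriers lie 0.9 kcal/mol apart; this step is one of the 59 steps counted.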